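`FC(F)(F)c1ccc(-[n:2]2[n:1][cH:9][n:6][n:5]2)cc1`

Notes to self on the tetrazole step. On N2 sits an aryl ring, and a trifluoromethyl group stands para to N2 on that ring. N1 and N5 flank N2 and carry no substituent. C9 carries one hydrogen, and bare N6 links C9 to N5. The ring itself is a five-membered tetrazole.

Reaction as drawn: `FC(F)(F)c1ccc(-[n:2]2[n:1][cH:9][n:6][n:5]2)cc1>>FC(F)(F)c1ccc([N-:2][N+:1]#[CH:9])cc1.[N:6]#[N:5]`.

The step drawn here, read from left to right, is a loss of dinitrogen from a 2-substituted tetrazole to a nitrile imine.

Reading the drawing, C9-N6 and N2-N5 break. N5 and N6 leave as dinitrogen, triply bound to each other. N2, N1 and C9 stay with the aryl ring, with N1 triply bound to C9. N1 bears a positive formal charge and N2 a negative one.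

From the structures one would expect a large price for disrupting the ring, to be repaid by the new triple bond between N5 and N6. The forecaster reasoned that this repayment would arrive late on the path, so it expected a late transition state with both breaking bonds stretched. The forecaster guessed a value for the barrier as well. The forecaster judged C9-N6 to be the weaker link, since it thought N2-N5 would gain some double-bond character from the lone pair on N2. It expected C9-N6 to lengthen first and N2-N5 to follow as dinitrogen departs. The whole change should run in one stage through a single transition state.

Now the calculation. For all that comes next, the level is B3LYP-D3(BJ)/def2-SVP in the gas phase, the energies are given in electronic energy and a barrier is counted from the minimum at the reactant end of the path, unless something else is named. Bond orders are Wiberg bond orders in the IAO basis.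

Keep an eye on C9-N6 and N2-N5: 3% into the stretch of the path in which the bonds change, the electronic energy at B3LYP-D3(BJ)/def2-SVP in the gas phase stands at 11.7 kcal/mol above the minimum at the reactant end of the path; C9-N6 is 1.36 Å long (bond order 1.30), N2-N5 is 1.48 Å long (1.11).

Do C9-N6 and N2-N5 change together, or one after the other? The blind forecast that C9-N6 would change before N2-N5 along the path does not hold: along the path C9-N6 lags behind N2-N5. N2-N5 reaches half of its change at 30% of the stretch of the path in which the bonds change; C9-N6 reaches half of its change at 62% of that stretch.

Where does the transition state lie? 67% of that stretch lies before the transition state. The blind forecast that the transition state would be late holds: at the transition state the two breaking bonds stand, on average, at 70% of their change in bond order; under 40% counts as early and over 60% as late, so it is late; the per cent of the stretch measures something else, the place on the way. The shape of the path: the blind forecast that the path would run in one stage does not hold: the path runs in two stages through a single transition state, with no minimum between them.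

How high is the climb? It comes out as a 46.8 kcal/mol barrier above the minimum at the reactant end of the path, in electronic energy at ωB97M-V/def2-TZVP//B3LYP-D3(BJ)/def2-SVP in the gas phase. The path's own energies give a 39.3 kcal/mol barrier above the minimum at the reactant end of the path, in electronic energy at B3LYP-D3(BJ)/def2-SVP in the gas phase. The blind forecast of 46.0 kcal/mol for the barrier in electronic energy above the minimum at the reactant end of the path at B3LYP-D3(BJ)/def2-SVP in the gas phase lies 6.7 kcal/mol over the calculated value.

Next, C9-N6 and N2-N5 again: 74% into the stretch of the path in which the bonds change, the electronic energy at B3LYP-D3(BJ)/def2-SVP in the gas phase stands at 37.9 kcal/mol above the minimum at the reactant end of the path; C9-N6 is 1.92 Å long (bond order 0.37), N2-N5 is 2.32 Å long (0.19).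

At 74% of that stretch the path is not yet at its end: the energy there lies 20.2 kcal/mol above the minimum at the product end of the path. The calculation gives a reaction energy of 17.7 kcal/mol between the minima at the two ends of the path, in electronic energy at B3LYP-D3(BJ)/def2-SVP in the gas phase.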